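`c1ccc([C:3]#[N+:5][S-:6])cc1.COC(=O)CC[C:2]#[CH:7]>>COC(=O)CC[c:2]1[c:3](-c2ccccc2)[n:5][s:6][cH:7]1`

`c1ccc([C:3]#[N+:5][S-:6])cc1.CCOC(=O)C[C:2]#[CH:7]>>CCOC(=O)C[c:2]1[c:3](-c2ccccc2)[n:5][s:6][cH:7]1`

Taken from left to right as drawn, each of the two reactions is a 1,3-dipolar cycloaddition of a nitrile sulfide to an alkyne.

Between the two reactions one group is changed: the (methoxycarbonyl)methyl member carries a (methoxycarbonyl)methyl group where the ethoxycarbonyl member carries an ethoxycarbonyl group. The left-hand side of each reaction holds two separate molecules. One, the same in both members, is the nitrile sulfide, a chain of C3, N5 and S6 with a phenyl ring on C3, a triple bond C3-N5, a positive formal charge on N5 and a negative formal charge on S6. The other is a terminal alkyne with the triple bond C2-C7, a hydrogen on C7 and the ester-bearing chain on C2. The right-hand side of each reaction holds a single molecule, with a five-membered ring and no formal charges. The ring runs through C2, C3, N5, S6 and C7. Two bonds form, C3-C2 and S6-C7, and no bond between labelled atoms is gone; C3-N5 and C2-C7, triple on the left-hand side, stand as ring bonds on the right-hand side. The changed group stands on no atom whose bonds change, but on a neighbour of one: on both sides and in both members it is attached to a methylene carbon, and that methylene carbon is attached to C2.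

Reactants and products keep the structures optimised at B3LYP-D3(BJ)/def2-SVP, at whichever level their energy is computed; reaction energies are ranked with their signs, the more negative being the lower, and not ranked at 1.0 kcal/mol or less apart; neither the kind of energy nor the medium changes: each number is an electronic reaction energy in the gas phase; either member's reaction energy is a difference between the separate, relaxed molecules of the two sides: right-hand side less left-hand side.

At B3LYP/def2-SVP the reaction energy of the (methoxycarbonyl)methyl member is -64.7 kcal/mol and that of the ethoxycarbonyl member -68.4 kcal/mol, so that the ethoxycarbonyl member lies 3.7 kcal/mol lower.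

The reaction energies at B3LYP-D3(BJ)/def2-SVP are -78.6 kcal/mol (the (methoxycarbonyl)methyl member) and -81.0 kcal/mol (the ethoxycarbonyl member); the difference comes to 2.4 kcal/mol, and the lower value belongs to the ethoxycarbonyl member.

On paper, the ethoxycarbonyl member's reaction forwards and the (methoxycarbonyl)methyl member's backwards add up to an exchange, whose energy is the ethoxycarbonyl member's reaction energy less the (methoxycarbonyl)methyl member's.

Putting B3LYP-D3(BJ)/def2-SVP in place of B3LYP/def2-SVP shifts the (methoxycarbonyl)methyl member's reaction energy by -13.9 kcal/mol and the ethoxycarbonyl member's by -12.6 kcal/mol; with its sign, the difference is -3.7 kcal/mol before and -2.4 kcal/mol after the change, 1.3 kcal/mol apart.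

For 434 counted pairs from 325 reactions of the class, one reaction energy shifts by 8.4 kcal/mol and a pair's difference by 0.3 kcal/mol (median sizes); in eight pairs out of ten the difference changes by 0.9 kcal/mol at most; ranking is possible at B3LYP/def2-SVP for 262 pairs: at B3LYP-D3(BJ)/def2-SVP the ranking comes out the same in 212, opposite in none, too close to call in 50; this pair is one of the pairs counted for the class.

Looking ahead to the next pair of this class, take the difference as it stands at B3LYP/def2-SVP and use that value at B3LYP-D3(BJ)/def2-SVP: eight pairs out of ten stay within 0.9 kcal/mol; the ranking is kept in 212 of 262 ranked pairs; for a single reaction energy the median shift is 8.4 kcal/mol: at least twice a difference's 0.3 kcal/mol; the counts compare one setting with the other and give no verdict on either level.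

In this pair the difference changes by 1.3 kcal/mol, outside the rule's 0.9 kcal/mol; the ethoxycarbonyl member stays the lower member, at B3LYP/def2-SVP and at B3LYP-D3(BJ)/def2-SVP.

How often such an estimate holds was counted on some computed cases of the class; for further cases it may hold less often.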